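Both reactions use the same diene, `C[C:9]1=[CH:1][CH:6]=[CH:5]C1`, a five-membered ring with a methyl group on C9. Its partner is an aldehyde, `[O:8]=[CH:3]C(F)(F)F` in the trifluoromethyl member and `C[CH:3]=[O:8]` in the methyl member. C9-C3 forms and C5-O8 forms, and the reacting atoms make a ring of six atoms at the transition state, endo in both members. The whole change for the trifluoromethyl member is `C[C:9]1=[CH:1][CH:6]=[CH:5]C1.FC(F)(F)[CH:3]=[O:8]>>C[C@@:9]12C[C@@H:5]([CH:6]=[CH:1]1)[O:8][C@H:3]2C(F)(F)F`.

Where does the varied group sit? It stands on C3, an atom that takes up a new bond to C9 and is joined to O8. Everything else in the two drawings is alike.

What would one make of this change from the structures alone? The forecaster reasoned that the diene would donate into the empty orbital of the carbonyl group. It reasoned that a trifluoromethyl group would pull electron density away from C3 and make the carbonyl group a better acceptor. A methyl group was expected to leave the aldehyde a sluggish partner. The forecaster thought that the closeness of the fluorinated group to the methyl group on C9 would count against it, but that the electronic effect should outweigh this. The trifluoromethyl member should therefore have the lower barrier, by several units of energy.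

On the convention for what comes next: barriers are counted from the separated molecules; unless something else is named they are given in electronic energy, in the gas phase, at ωB97M-V/def2-TZVP//B3LYP-D3(BJ)/def2-SVP. As to which member comes out below, the blind forecast that the trifluoromethyl member would have the lower barrier holds: the barrier in electronic energy above the separated molecules at ωB97M-V/def2-TZVP//B3LYP-D3(BJ)/def2-SVP in the gas phase for the methyl member, 21.3 kcal/mol, is higher than that for the trifluoromethyl member, 10.5 kcal/mol. The barrier in electronic energy above the separated molecules at ωB97M-V/def2-TZVP//B3LYP-D3(BJ)/def2-SVP in the gas phase of the trifluoromethyl member lies 10.8 kcal/mol below that of the methyl member. On the size of that gap, the blind forecast of 9.0 kcal/mol for the gap by which the trifluoromethyl member would lie below the other, both barriers taken in electronic energy above the separated molecules at ωB97M-V/def2-TZVP//B3LYP-D3(BJ)/def2-SVP in the gas phase, came out 1.8 kcal/mol too small, which counts as a hit.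

How do the two saddle points look? The bond at the varied carbon is C9-C3, and the calculation finds that the two members are about the same in the C9-C3 distance and the mean share of their change in bond order that the two forming bonds have made, all at the transition state. For that statement, bond orders are Wiberg bond orders in the IAO basis, at B3LYP-D3(BJ)/def2-SVP. In addition, the transition state is central in both members.

The other new bond is C5-O8. In the optimised structures, C5-O8 at the transition state of the trifluoromethyl member, 2.10 Å, is longer than that bond at the transition state of the methyl member, 2.01 Å. On how evenly the bonds change, the synchronicity at the transition state of the methyl member, 0.88, is larger than that at the transition state of the trifluoromethyl member, 0.81.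

Where does each step end? At the product side, the reaction energy in electronic energy between the separate, relaxed molecules of the two sides at ωB97M-V/def2-TZVP//B3LYP-D3(BJ)/def2-SVP in the gas phase for the trifluoromethyl member, -19.9 kcal/mol, is lower than that for the methyl member, -10.9 kcal/mol.

Which C5-O8 distance goes with the lower barrier in this pair?

In this pair the lower barrier in electronic energy above the separated molecules at ωB97M-V/def2-TZVP//B3LYP-D3(BJ)/def2-SVP in the gas phase goes with the longer C5-O8 distance at the transition state.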